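`Brc1ccc(CC[S@H+:9][SiH2-:2])cc1`

Both reactions share one reacting core: a sulfur atom, S9, carries a hydrogen atom, H9, and is bonded to a silicon atom, Si2, while a two-carbon chain leads from S9 to a benzene ring. For the 4-bromophenyl member the step is drawn as `Brc1ccc(CC[S@H+:9][SiH2-:2])cc1>>Brc1ccc(CC[S:9][SiH3:2])cc1`, and for the 3-methoxyphenyl member as `COc1cccc(CC[S@@H+:9][SiH2-:2])c1>>COc1cccc(CC[S:9][SiH3:2])c1`. In each of them H9 passes from sulfur to silicon: Si2-H9 forms and S9-H9 breaks in the same step, and Si2 and S9 stay bonded to each other.

What is changed lies at the other end of the chain. The 4-bromophenyl member has a bromine atom para to the chain, and the 3-methoxyphenyl member has a methoxy group meta to it. Neither group stands on an atom that gains or loses a bond, nor next to one: the ring and two methylene carbons lie between each group and S9. Does a change at this distance reach the barrier at all? And does it reach the passage of H9 itself, or the end point of the step?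

Unless the sentence names something else, read every energy as electronic energy at ωB97M-V/def2-TZVP on geometries from B3LYP-D3(BJ)/def2-SVP in the gas phase and every barrier as measured from the reactant at its lowest located minimum. For the barrier of this hydrogen shift, going from the 3-methoxyphenyl member to the 4-bromophenyl member lowers the barrier in electronic energy above the reactant at its lowest located minimum at ωB97M-V/def2-TZVP//B3LYP-D3(BJ)/def2-SVP in the gas phase by 1.1 kcal/mol, from 20.7 kcal/mol to 19.6 kcal/mol.

Now the transition state of each member. The charges are IAO charges and the bond orders are of Wiberg's kind, in the IAO basis, at B3LYP-D3(BJ)/def2-SVP. The changed group hangs on the chain attached to S9. The bond to ask about next is S9-H9, and then the new bond Si2-H9. At the transition state of the 4-bromophenyl member, S9-H9 and Si2-H9 are about equally far along, and S9-H9 and Si2-H9 are about equally far along at the transition state of the 3-methoxyphenyl member.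

How far along the path does the saddle point stand? In the calculation, the transition state is late in both members. And how do the reacting bonds and atoms compare from one member to the other? Here the two members are about the same in the share of its change in bond order that Si2-H9 has made, the share of its change in bond order that S9-H9 has made, the charge on Si2, the charge on S9 and the charge on H9, all at the transition state.

There remains the end point of the step, where H9 has settled on silicon. For the two products, the reaction energy in electronic energy between the reactant and the product, each at its lowest located minimum at ωB97M-V/def2-TZVP//B3LYP-D3(BJ)/def2-SVP in the gas phase for the 3-methoxyphenyl member, -44.8 kcal/mol, is higher than that for the 4-bromophenyl member, -46.1 kcal/mol.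

Taken at the level of the geometries, the barrier in electronic energy above the reactant at its lowest located minimum at B3LYP-D3(BJ)/def2-SVP in the gas phase for the 3-methoxyphenyl member, 16.1 kcal/mol, is higher than that for the 4-bromophenyl member, 14.8 kcal/mol.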